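`O=[C:2]=[CH:5]Br.Fc1ccc([CH:8]=[O:6])cc1>>O=[C:2]1[C@@H:5](Br)[C@@H:8](c2ccc(F)cc2)[O:6]1`

`C[CH:5]=[C:2]=O.Fc1ccc([CH:8]=[O:6])cc1>>C[C@@H:5]1[C:2](=O)[O:6][C@@H:8]1c1ccc(F)cc1`

One class holds both reactions shown: taken from left to right as drawn, either one is a [2+2] cycloaddition of a ketene with a carbonyl compound to a beta-lactone.

A single group separates the two reactions: the bromo member has a bromine atom where the methyl member has a methyl group. On the left-hand side of each stand two molecules. One is the ketene, with C2 doubly bonded to its oxygen and to C5, and with C5 bearing one hydrogen and the varied group. The other, the same in both members, is an aromatic aldehyde, its C8 doubly bonded to O6 and attached to a benzene ring with fluorine in the para position. The right-hand side of each is one molecule, built around a four-membered ring. That ring runs through C2, C5, C8 and O6, with the carbonyl oxygen of C2 outside it. Two bonds are new on the right: C5-C8 and C2-O6. The double bonds of the left-hand side between C5 and C2 and between C8 and O6 are gone: C5-C2 drops to a single bond, and so does C8-O6. The varied group stands directly on C5 on both sides: on the terminal carbon of the ketene on the left, and on the ring carbon between C2 and C8 on the right.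

One definition serves both members: right-hand side less left-hand side, taken between the separate, relaxed molecules of the two sides; lower means more negative or less positive, and a lower member is named only where the two differ by more than 1.0 kcal/mol; the structures of reactants and products were optimised once, at B3LYP-D3(BJ)/def2-SVP, and both levels use them; the reaction energies compared are electronic ones, for the gas phase.

The reaction energies at B3LYP-D3(BJ)/def2-SVP are -30.5 kcal/mol (the bromo member) and -29.2 kcal/mol (the methyl member); the difference comes to 1.3 kcal/mol, and the lower value belongs to the bromo member.

For the reaction energy at ωB97M-V/def2-TZVP the calculation returns -32.2 kcal/mol for the bromo member and -31.0 kcal/mol for the methyl member, so that the bromo member lies 1.2 kcal/mol lower.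

The difference, the methyl member's reaction energy less the bromo member's, is what a formal exchange would cost or give: the methyl member's reaction forwards together with the bromo member's backwards.

From B3LYP-D3(BJ)/def2-SVP to ωB97M-V/def2-TZVP, -1.7 kcal/mol is the shift of the bromo member's reaction energy and -1.8 kcal/mol that of the methyl member's; with its sign, the difference is +1.3 kcal/mol before and +1.2 kcal/mol after the change, 0.1 kcal/mol apart.

In this class, where 461 pairs of 357 reactions are counted, signs aside, the median is 0.8 kcal/mol for a reaction energy's shift and 0.4 kcal/mol for a difference's change, and 0.9 kcal/mol bounds the change in eight pairs out of ten; for the 393 pairs that can be ranked at B3LYP-D3(BJ)/def2-SVP, the ranking at ωB97M-V/def2-TZVP is the same in 382, reversed in none and too close to call in 11; this pair is part of that count.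

In the case of one more pair from this class, the difference at ωB97M-V/def2-TZVP can be put equal to the one at B3LYP-D3(BJ)/def2-SVP, a rule that is off by 0.9 kcal/mol or less eight times out of ten; the ranking is kept in 382 of 393 ranked pairs; single reaction energies are shifted at least twice as much, 0.8 kcal/mol against 0.4 kcal/mol in the median; agreement between the two settings is counted; the accuracy of either level is a separate matter.

This pair: a change of 0.1 kcal/mol in the difference, within the 0.9 kcal/mol that covers eight pairs in ten; the bromo member stays the lower member, at B3LYP-D3(BJ)/def2-SVP and at ωB97M-V/def2-TZVP.

How often such an estimate holds was counted on some computed cases of the class; for further cases it may hold less often.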